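The azide `COC(=O)[N:6]=[N+:2]=[N-:8]` carries an ester group on N6. N6 is bonded to the central N2, which bears the formal positive charge, and the terminal N8 bears the formal negative charge and has no substituent. The alkene `C[C:7](C1OCCO1)=[CH2:4]` also has two distinct ends: C7 carries a methyl group and a carbon of the cyclic acetal, a ring of five atoms with two oxygens, while C4 is a bare methylene end.

Either end of the azide can reach either end of the alkene, and two bonds form on each path. Each product is a new ring of five atoms. In both products C7-C4 drops to a single bond, and N6-N2 drops to a single bond. The two paths differ in the pairing of the ends. On the path named substituted carbon at substituted nitrogen, N6-C7 and N8-C4 form: `COC(=O)[N:6]=[N+:2]=[N-:8].C[C:7](C1OCCO1)=[CH2:4]>>COC(=O)[N:6]1[N:2]=[N:8][CH2:4][C@:7]1(C)C1OCCO1`. On the path named substituted carbon at terminal nitrogen, N6-C4 and N8-C7 form: `COC(=O)[N:6]=[N+:2]=[N-:8].C[C:7](C1OCCO1)=[CH2:4]>>COC(=O)[N:6]1[N:2]=[N:8][C@:7](C)(C2OCCO2)[CH2:4]1`.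

The forecaster reasoned that the ester group on N6 would draw electron density from the azide and lower its empty orbital. It reasoned that the filled orbital of the alkene would pair with that empty orbital and that the largest lobes would sit on N8 and C4. The forecaster reasoned that this overlap would join N8 to C4. The forecaster judged that bringing the ester group on N6 next to the substituted C7 would cost little. The forecaster expected that the substituted carbon at substituted nitrogen path would have the lower barrier. It reasoned that the acetal group would be only a mild donor, and that the margin would be small.

Unless something else is named, an energy here is an electronic energy at ωB97M-V/def2-TZVP on geometries from B3LYP-D3(BJ)/def2-SVP in the gas phase and a barrier is counted from the separated molecules. On the order of the two barriers, the blind forecast that the substituted carbon at substituted nitrogen path would have the lower barrier holds: the barrier in electronic energy above the separated molecules at ωB97M-V/def2-TZVP//B3LYP-D3(BJ)/def2-SVP in the gas phase on the substituted carbon at terminal nitrogen path, 20.5 kcal/mol, is higher than that on the substituted carbon at substituted nitrogen path, 18.6 kcal/mol. The blind forecast of 2.0 kcal/mol for the gap by which the substituted carbon at substituted nitrogen path would lie below the other, both barriers taken in electronic energy above the separated molecules at ωB97M-V/def2-TZVP//B3LYP-D3(BJ)/def2-SVP in the gas phase, came out 0.1 kcal/mol too large, which counts as a hit.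

The substituted carbon at substituted nitrogen path is favoured over the substituted carbon at terminal nitrogen path, of the paths computed. In numbers, the barrier in electronic energy above the separated molecules at ωB97M-V/def2-TZVP//B3LYP-D3(BJ)/def2-SVP in the gas phase of the substituted carbon at terminal nitrogen path lies 1.9 kcal/mol above that of the substituted carbon at substituted nitrogen path.

What can be said of the two saddle points themselves? The bond orders are of Wiberg's kind, in the IAO basis and the charges are IAO charges, at B3LYP-D3(BJ)/def2-SVP. How far have the new bonds come? N6-C7 stands at 27% of its change in bond order at the transition state of the substituted carbon at substituted nitrogen path, and N8-C4 stands at 37% of its change in bond order. On the rival path, N6-C4 stands at 32% of its change in bond order at the transition state of the substituted carbon at terminal nitrogen path, and N8-C7 stands at 34% of its change in bond order. The transition state is early in both paths.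

Where does the charge stand at these two structures? On the azide side, the optimised structure has a charge of -0.24 e on N6 at the transition state of the substituted carbon at substituted nitrogen path and a charge of -0.11 e on N8. The alkene carbons show a charge of 0.08 e on C7 and a charge of -0.29 e on C4. The rival structure has, on the azide side, a charge of -0.22 e on N6 at the transition state of the substituted carbon at terminal nitrogen path and a charge of -0.13 e on N8. Its alkene carbons show a charge of -0.22 e on C4 and a charge of -0.01 e on C7.

The two products are isomers that differ in the place of the ring nitrogens relative to C7. What of their energies? The reaction energy in electronic energy between the separate, relaxed molecules of the two sides at ωB97M-V/def2-TZVP//B3LYP-D3(BJ)/def2-SVP in the gas phase on the substituted carbon at substituted nitrogen path, -34.5 kcal/mol, and that on the substituted carbon at terminal nitrogen path, -34.5 kcal/mol, are about the same.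

One comparison remains, at the level used for the geometries: the barrier in electronic energy above the separated molecules at B3LYP-D3(BJ)/def2-SVP in the gas phase on the substituted carbon at terminal nitrogen path, 13.2 kcal/mol, is higher than that on the substituted carbon at substituted nitrogen path, 11.3 kcal/mol.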